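In `C[C@:7]1([CH:5]=O)[CH:6]=[CH:3][CH:8]=[C:2]1C(F)(F)F>>C[C:7]1=[C:2](C(F)(F)F)[CH:8]=[CH:3][C@@H:6]1[CH:5]=O`, the bond C5-C6 has to be made and the bond C5-C7 has to be broken. The step drawn here, read from left to right, is a [1,5]-sigmatropic shift of an acyl group around a cyclopentadiene ring.

What is the reactant? The reactant `C[C@:7]1([CH:5]=O)[CH:6]=[CH:3][CH:8]=[C:2]1C(F)(F)F` has a ring of five carbons, in the sequence C7, C6, C3, C8, C2 and back to C7. C7 is its one saturated ring carbon and a stereocentre as drawn. It bears a methyl group and the formyl group, whose carbon is C5. The ring holds two double bonds, between C6 and C3 and between C8 and C2, and a single bond, C3-C8, joins them. C6, C3 and C8 each bear one hydrogen, and C2 bears the trifluoromethyl group.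

Where does C5 end up? C7 has two ring neighbours. C6 bears a hydrogen, and C2 bears the trifluoromethyl group. The new bond from C5 goes to C6, the neighbour with the hydrogen. On both sides of the reaction, C5 bears one hydrogen and a double bond to oxygen. Each hydrogen stays on its carbon as drawn.

What happens to the double bonds of the ring? C7-C2 rises to a double bond, and so does C3-C8. C6-C3 drops to a single bond, and so does C8-C2. The ring keeps its five carbons, and the methyl and trifluoromethyl groups stay on C7 and C2.

What is new in the product? In `C[C:7]1=[C:2](C(F)(F)F)[CH:8]=[CH:3][C@@H:6]1[CH:5]=O`, the saturated ring carbon and stereocentre is C6, which bears the formyl group and one hydrogen. C7 keeps the methyl group as its one substituent, and the methyl and trifluoromethyl groups now stand at the two ends of one ring double bond.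

B3LYP-D3(BJ)/def2-SVP for energies, geometries and harmonic frequencies alike, an ideal gas at 298.15 K and 1 atm; in this class one molecule passes through the saddle point, and barriers count from the reactant at its lowest located minimum. The Gibbs free energy of activation is the electronic barrier plus the changes in zero-point energy and thermal enthalpy, plus the entropy term, which is minus the temperature times the change in entropy. This reaction's barrier: 14.2 kcal/mol in electronic energy, 13.3 kcal/mol in free energy; the correction is -0.9 kcal/mol. Over 145 counted reactions of the class: a median of -0.6 kcal/mol, -1.4 kcal/mol to +0.1 kcal/mol for four in five; here it lies inside that range. A margin of 0.8 kcal/mol around the electronic barrier less 0.6 kcal/mol took in at least four in five of these reactions: keep it for a further reaction. For this reaction the median correction gives 13.6 kcal/mol, the computed barrier 13.3 kcal/mol: a gap of 0.3 kcal/mol, inside the margin.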